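Begin with the groups that sit on the reacting atoms, and keep the reaction as drawn in front of you: `C[N-:3][N+:7]#[C:4]c1ccc([N+](=O)[O-])cc1.C[C:1]#[C:2]C(F)F>>C[n:3]1[n:7][c:4](-c2ccc([N+](=O)[O-])cc2)[c:2](C(F)F)[c:1]1C`. As drawn, from left to right, this step is a 1,3-dipolar cycloaddition of a nitrile imine to an alkyne. What do you see on the nitrile imine `C[N-:3][N+:7]#[C:4]c1ccc([N+](=O)[O-])cc1`? At one end, N3 carries a methyl group and a formal negative charge. In the middle stands N7 with a formal positive charge, joined to C4 by a triple bond, and C4 at the other end carries a phenyl ring with a nitro group in the para position. And on the alkyne `C[C:1]#[C:2]C(F)F`? Its two triple-bonded carbons carry different groups: C1 has a methyl group, C2 a difluoromethyl group. Which atoms join? Compare the labels on the two sides of the arrow. Two bonds form: C4-C2 joins the carbon with the nitrophenyl ring to the carbon with the difluoromethyl group, and N3-C1 joins the two atoms that each carry a methyl group. What do you get? The product `C[c:1]1[c:2](C(F)F)[c:4](-c2ccc([N+](=O)[O-])cc2)[n:7][n:3]1C` has a new five-membered ring made of N3, N7, C4, C2 and C1, with the formal charges at N3 and N7 gone. In that ring N7 bears no group, while N3 and C1 each bear a methyl group, C2 its difluoromethyl group and C4 its nitrophenyl ring. Both barriers are electronic energies in the gas phase, counted from the complex of the two partners, on geometries from B3LYP-D3(BJ)/def2-SVP. From B3LYP-D3(BJ)/def2-SVP to ωB97M-V/def2-TZVP this step's barrier goes from 12.4 kcal/mol to 12.2 kcal/mol: by -0.2 kcal/mol. Its class, 121 steps computed alike, has a median of +1.7 kcal/mol for that change, with eight of ten from +0.7 kcal/mol to +2.5 kcal/mol: this step lies under the lower end of that span. For a next step computed alike, put the ωB97M-V/def2-TZVP barrier at the B3LYP-D3(BJ)/def2-SVP barrier plus the class's median, allowance 1.0 kcal/mol: among the steps counted the allowance covered eight of ten or more. The bare distance between this step's two barriers is 0.2 kcal/mol; counting the median in, the sum is 14.1 kcal/mol, the distance 1.9 kcal/mol: outside the allowance; here the barrier at B3LYP-D3(BJ)/def2-SVP taken as it is lies nearer than the sum. This step is one of the 121 steps counted.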